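How high is the barrier of the step `c1c2c(n(cc(C(=O)NCC(C)C)c2=O)-c2cc(ccc2)Br)[n:3]cc1.[Br:5][CH2:6]C=C>>c1ccc(-n2c3c(ccc[n+:3]3[CH2:6]C=C)c(=O)c(c2)C(NCC(C)C)=O)cc1Br.[Br-:5]`, and how long are N3-C6 and C6-Br5 at its transition state? The forecaster could see the structures, the bonds that change, the level, the medium and the question, and it could see no number of the calculation.

Two six-membered rings share a bond in the substrate. One ring holds N3, which bears no substituent. The other ring holds a second nitrogen with a bromophenyl group, along with a ketone and a carboxamide. In the reactants C6 is the allyl carbon that bears Br5. In the product N3 carries a positive charge and the allyl group, and a bromide ion stands beside it. N3-C6 forms and C6-Br5 breaks. As drawn, the step is a displacement of halide from an alkyl halide by a pyridine-type nitrogen.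

The forecaster reasoned that turning two neutral partners into a cation and a bromide ion would raise the barrier. It expected the allyl group to stabilise the reacting carbon, and it reasoned that bromide should be a good leaving group. The large substrate should spread the positive charge. The forecaster judged N3 a moderate nucleophile because the ketone and the carboxamide should weaken the push from the other ring nitrogen. It also expected the twisted bromophenyl group to hinder the approach to N3. The forecaster expected a late transition state, with C6-Br5 stretched a good deal and N3-C6 clearly longer than a finished bond.

The origin of energies and geometries is a neural network potential, OrbMol v2. The scale is gas-phase free energy (1 atm, 298 K, low modes treated after Grimme), from the two partners' complex, unless noted.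

The computed step has a barrier that comes to 41.8 kcal/mol, and the blind guess of 25.0 kcal/mol for the barrier was 16.8 kcal/mol too low. The barrier is that of a single initial conformer.

Now the geometry. Two reference lengths frame the answer: C6-Br5 at 1.96 Å at the reactant end of the path and N3-C6 at 1.50 Å at the path's product end. GFN2-xTB supplied both the charges and the Wiberg bond orders. The calculation places an N3-C6 bond order of 0.43 in the transition state beside a C6-Br5 bond order of 0.34. The arrangement around the allyl carbon has N3-C6-Br5 at 162° in the transition state.

The bond to bromine comes out as C6-Br5 at 2.71 Å in the transition structure, and the forecast of 2.55 Å for C6-Br5 came out 0.16 Å too short. The bond to nitrogen shows an N3-C6 distance of 1.91 Å at the saddle, and the guess of 2.05 Å for N3-C6 was 0.14 Å too long. The potential aims to copy ωB97M-V in def2-TZVPD.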